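What happens when cyclopentadiene meets this substrate beside a thiourea, and what is the barrier?

Look at the drawing: `CCC(=O)/C=C/[CH:7]=[CH:3]\C(C)=O.C1[CH:1]=[CH:5][CH:2]=[CH:8]1.FC(F)(F)c1cc(NC(=S)NC2CCCCC2)cc(C(F)(F)F)c1>>CCC(=O)/C=C/[C@H:7]1[C@@H:3](C(C)=O)[C@H:8]2C[C@@H:1]1[CH:5]=[CH:2]2.FC(F)(F)c1cc(NC(=S)NC2CCCCC2)cc(C(F)(F)F)c1`. C3 carries an acetyl group. Its double-bond partner C7 carries a carbon-carbon double bond that ends in the propanoyl group. In the cyclopentadiene, C1 and C8 are the ring carbons next to the methylene group. C1-C5 and C2-C8 are its double bonds, joined by the single bond C5-C2. The aryl cyclohexyl thiourea appears unchanged on both sides.

Two bonds form: C7-C1 and C3-C8. C7-C3, C1-C5 and C2-C8 each drop to a single bond, and C5-C2 becomes a double bond. The drawing shows a Diels-Alder reaction of an unsaturated carbonyl compound with a thiourea beside it.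

The forecaster was shown the drawings, the changing bonds, the method and what was asked, and no number. It reasoned that the alkene C7-C3 would be pulled two ways. The acetyl group should make C7 the electrophilic carbon, while the propanoyl group should make C3 electrophilic through the conjugated chain. The forecaster expected the acetyl group to twist partly out of conjugation and so lose influence. It argued that attack at C3 would place negative charge on C7, where the propanoyl carbonyl could spread it. The forecaster assumed that the thiourea would bind the propanoyl oxygen and strengthen this pull. It therefore expected C3-C8 to be the shorter forming bond at the saddle point and C7-C1 the longer one. The forecaster pictured cyclopentadiene as an excellent diene locked in its reactive shape. It expected the two carbonyl groups to give the alkene a low-lying acceptor orbital and thus an easy step in the gas phase. The origin of both geometries and energies is a neural network potential named OrbMol v2. The potential aims to copy ωB97M-V with def2-TZVPD. A small network taught on similar steps at the potential's target DFT level corrected both geometries and energies.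

Now to the forming bonds: C7-C1 at the saddle point, 2.12 Å, is shorter than C3-C8, 2.32 Å. The blind forecast of 2.55 Å for C7-C1 at the saddle lay 0.43 Å too long. The forecast of 2.10 Å for C3-C8 was 0.22 Å too short. For comparison, the new bonds show C7-C1 measuring 1.57 Å at the path's end and C3-C8 at 1.58 Å at the product end.

Bond orders are Wiberg's, computed with GFN2-xTB. The forming bonds carry a C7-C1 bond order of 0.35 at the saddle and a C3-C8 bond order of 0.25. Between the alkene carbons of the substrate stands a C7-C3 bond order of 1.39. The diene carbons carry a C1-C5 bond order of 1.43, a C5-C2 bond order of 1.41 and a C2-C8 bond order of 1.48.

That leaves the energy. Gas-phase electronic energy is meant, measured from the path's first minimum; in that minimum the molecules form one complex. The climb comes out as an 18.7 kcal/mol barrier. The blind forecast of 12.0 kcal/mol for the barrier turned out 6.7 kcal/mol too low. The step closes with a reaction energy that comes to -21.8 kcal/mol from start to end of the path, with the products still together as one complex. A single arrangement and conformer of the partners was followed, and a lower one may exist. The drawing leaves out a hydrogen bond from a hydrogen on nitrogen of the aryl cyclohexyl thiourea to a carbonyl oxygen of the substrate (two bonds from C3), present at the start and at the transition state. Not drawn is a hydrogen bond at the end, from another hydrogen on nitrogen of the aryl cyclohexyl thiourea to a carbonyl oxygen (four bonds from C7). The carbonyl group on the alkene lies away from the diene (exo), and the other approach is not told here.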